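Trust nothing yet but the drawing. At the reactant end of the path stand two separate molecules, and the reaction as drawn runs `CCC(=O)[N-:7][N+:9](C)=[CH2:4].C[C:3]#[C:8]CO>>CCC(=O)[N:7]1[N:9](C)[CH2:4][C:3](C)=[C:8]1CO`. Take the left partner, `CCC(=O)[N-:7][N+:9](C)=[CH2:4]`. N7 carries a formal negative charge and an acyl group, N9 carries a formal positive charge and a methyl group, N7 and N9 are joined by a single bond, and N9 is doubly bonded to the methylene carbon C4. The other partner is `C[C:3]#[C:8]CO`. C3 and C8 share a triple bond, C3 bears a methyl group, and C8 bears a hydroxymethyl group.

The right side of the drawing, `CCC(=O)[N:7]1[N:9](C)[CH2:4][C:3](C)=[C:8]1CO`, holds a five-membered ring. Walk round that ring by label: N7, N9, C4, C3, C8, and back to N7. Every atom on the right comes from one of the two partners. The drawing alone demands this much: two bonds form, C4-C3 and N7-C8. C4-N9 drops to a single bond. C3-C8 is triple on the left and double on the right. On the right N7 and N9 carry no formal charge. C3 keeps its methyl group, C8 keeps its hydroxymethyl group, and the acyl group stays on N7.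

As drawn, from left to right, this step is a 1,3-dipolar cycloaddition of an azomethine imine to an alkyne.

Heights and distances lie beyond the drawing, and they need a calculation. Before I trust any figure, I want its terms: barriers are counted from the complex of the two partners; unless something else is named they are given in electronic energy, in the gas phase, at B3LYP-D3(BJ)/def2-SVP. Likewise, the bond orders are of Wiberg's kind, in the IAO basis.

Now the path. Where does the transition state lie? The transition state lies at 28% of the stretch of the path in which the bonds change. How far apart do C4 and C3 stand there, and N7 and C8? At 28% of the stretch of the path in which the bonds change the electronic energy at B3LYP-D3(BJ)/def2-SVP in the gas phase is 7.3 kcal/mol above the complex of the two partners, with C4-C3 at 2.29 Å (bond order 0.26), N7-C8 at 2.42 Å (0.18).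

How high is the barrier? The calculation finds a barrier of 7.3 kcal/mol in electronic energy above the complex of the two partners at B3LYP-D3(BJ)/def2-SVP in the gas phase, and beside it stands a barrier of 9.2 kcal/mol in electronic energy above the complex of the two partners at ωB97M-V/def2-TZVP//B3LYP-D3(BJ)/def2-SVP in the gas phase.

How much of the change in bond order on C4-C3 and N7-C8 is done at that saddle point? The two forming bonds have made 22% of their change in bond order at the transition state, on average: by that measure (under 40% early, over 60% late) it is early; where it lies on the way, in per cent of the stretch, is another measure. The path runs in one stage.

Look again at C4 and C3, and at N7 and C8. What distances do they reach towards the close of the stretch? At 99% of the stretch of the path in which the bonds change the electronic energy at B3LYP-D3(BJ)/def2-SVP in the gas phase is 48.8 kcal/mol below the complex of the two partners, with C4-C3 at 1.52 Å (bond order 0.98), N7-C8 at 1.57 Å (0.94). The point at 99% of that stretch is not the path's end: its energy stands 17.9 kcal/mol above the minimum at the product end of the path. The step as computed has a reaction energy of -66.7 kcal/mol in electronic energy between the minima at the two ends of the path at B3LYP-D3(BJ)/def2-SVP in the gas phase.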